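Begin with the drawn structures: `[C@@H]1(O[C@H]1/C=C/C#CC#CC#CC)[CH:3]=[CH2:7].[C:1](#[N+:4][O-:2])C1CCCCC1>>C(/C#CC#CC#CC)=C\[C@@H]1O[C@@H]1[C@H:3]1[CH2:7][C:1](=[N:4][O:2]1)C1CCCCC1`. What can you read off them? The substrate carries a three-membered epoxide ring. One ring carbon bears the vinyl group, with C3 on the ring side and C7 as its methylene end. The other ring carbon bears a long chain with one double bond and three triple bonds. In the cyclohexyl nitrile oxide, C1 bears the cyclohexyl ring and a triple bond to N4, and O2 sits on N4, with a formal plus on N4 and a formal minus on O2. Which bonds must change? C7-C1 forms and C3-O2 forms, C7-C3 turns into a single bond, and C1-N4 turns from a triple into a double bond. The product carries a new five-membered ring that holds a nitrogen and an oxygen side by side.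

The drawing shows a cycloaddition of a nitrile oxide to a terminal alkene.

What would you guess for the height of this step? The forecaster had the drawings, the changing bonds, the method and the questions, but no number. The forecaster reasoned that the epoxide oxygen would pull mildly on the alkene and that the ring bonds could give a little back. The forecaster thought that the alkene would be much like a simple terminal one and perhaps slightly less reactive. It reasoned that a barrier counted from the bound partners would include binding that would have to be partly given up. The forecaster judged a nitrile oxide and a simple alkene to be easy partners. For the lengths, it expected C7-C1 to be the shorter of the two new bonds. The forecaster expected C3-O2 to be stretched by the substituent at C3 and by the longer reach of the oxygen end of the dipole.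

Now to the calculation. A neural network potential named OrbMol v2 yielded energies and coordinates. The potential approximates ωB97M-V/def2-TZVPD. A small network taught on like steps at the potential's target DFT level corrected both geometries and energies. Here barriers are counted from the complex of the two partners, as gas-phase electronic energy. How high is the climb? The step has an activation barrier of 19.3 kcal/mol. The blind forecast of 14.0 kcal/mol for the barrier lies 5.3 kcal/mol under the calculated value. For the step as a whole you have an energy of reaction of -42.3 kcal/mol, from start to end of the path. One arrangement and conformer of the partners was followed, and a lower one is not ruled out.

What about the new carbon-carbon bond? You find C7-C1 at 1.51 Å in the path's last minimum and C7-C1 measuring 2.14 Å at the saddle. The forecast of 2.21 Å for C7-C1 is 0.07 Å longer than the calculated value.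

How far have the bonds changed at the saddle point? Here the charges and the Wiberg bond orders stem from GFN2-xTB. The two new bonds show a bond order of 0.29 for C7-C1 in the transition structure and a bond order of 0.20 for C3-O2. Beside them you read a bond order of 1.66 for C7-C3, a bond order of 2.10 for C1-N4 and a bond order of 1.36 for N4-O2.

That leaves the new carbon-oxygen bond, with C3-O2 of length 1.44 Å at the path's product end and C3-O2 measuring 2.27 Å at the saddle point. The guess of 2.42 Å for C3-O2 is 0.15 Å longer than the calculated value.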